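The question: given `[CH2-:1][N+:9]#[C:6]C` and four cyclohexenes that differ in one group, how high is the barrier for each member, and which other quantity goes along with it?

In `[CH2-:1][N+:9]#[C:6]C`, C1 is a methylene end with a formal negative charge, bonded to N9, which carries a formal positive charge. N9 is joined by a triple bond to C6, and C6 bears a methyl group. In the difluoromethyl partner `FC(F)[C:5]1=[CH:7]CCCC1`, the ring double bond joins C5, which bears the difluoromethyl group, to C7, which bears one hydrogen. The whole reaction as drawn is `C[C:6]#[N+:9][CH2-:1].FC(F)[C:5]1=[CH:7]CCCC1>>C[C:6]1=[N:9][CH2:1][C@:5]2(C(F)F)CCCC[C@H:7]12`. Two bonds form in every member: C6-C7 and C1-C5. C7-C5 drops to a single bond, and C6-N9 drops to a double bond. The product as drawn carries a five-membered ring fused to the six-membered ring.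

The group on C5 is the one thing that varies, and it stands directly on a reacting atom. The other partners are `N#CC[C:5]1=[CH:7]CCCC1` for the cyanomethyl member, `FC(F)(F)[C:5]1=[CH:7]CCCC1` for the trifluoromethyl member and `O=[N+]([O-])[C:5]1=[CH:7]CCCC1` for the nitro member. Three of the groups reach C5 through a carbon atom. The difluoromethyl and trifluoromethyl groups carry their fluorines on that carbon, and the cyanomethyl group has its cyano function one methylene away from the attached ring carbon. The nitro group reaches C5 through nitrogen.

The forecaster reasoned that a stronger pull on the electrons of the double bond should give a lower barrier. The nitro group should pull hardest and should give the lowest barrier. The trifluoromethyl group would come next through the induction of its three fluorines. The difluoromethyl group would pull less with one fluorine fewer and should give a higher barrier. The cyanomethyl group was expected to give the highest barrier because its cyano function stands one methylene away from the alkene.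

Now the calculation takes up the barriers. Unless something else is named, barriers are counted from the separated molecules and given in electronic energy, in the gas phase, at ωB97M-V/def2-TZVP//B3LYP-D3(BJ)/def2-SVP. The blind forecast that the barriers would rise in the order the nitro member, the trifluoromethyl member, the difluoromethyl member and the cyanomethyl member holds as far as the calculation tells them apart: in rising order of the barrier in electronic energy above the separated molecules at ωB97M-V/def2-TZVP//B3LYP-D3(BJ)/def2-SVP in the gas phase: the nitro member, 1.6 kcal/mol; the trifluoromethyl member, 6.5 kcal/mol; the cyanomethyl member, 8.6 kcal/mol, and the difluoromethyl member, 8.6 kcal/mol, about the same. The calculation finds a range of 7.0 kcal/mol between the lowest and the highest value of the barrier in electronic energy above the separated molecules at ωB97M-V/def2-TZVP//B3LYP-D3(BJ)/def2-SVP in the gas phase in the series.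

Does the reaction energy change along with the barrier? In rising order of the reaction energy in electronic energy between the separate, relaxed molecules of the two sides at ωB97M-V/def2-TZVP//B3LYP-D3(BJ)/def2-SVP in the gas phase: the nitro member, -77.9 kcal/mol; the cyanomethyl member, -76.8 kcal/mol, and the difluoromethyl member, -76.8 kcal/mol, and the trifluoromethyl member, -76.7 kcal/mol, about the same.

Next comes the structure of the transition states. Bond orders are Wiberg bond orders in the IAO basis and charges are IAO charges, at B3LYP-D3(BJ)/def2-SVP. In the calculation, the transition state is early in all four members. Which distances separate the reacting atoms at that point? In rising order of the length of C6-C7 at the transition state: the nitro member, 2.24 Å; the cyanomethyl member, 2.35 Å, and the trifluoromethyl member, 2.36 Å, and the difluoromethyl member, 2.38 Å, about the same. In rising order of the length of C1-C5 at the transition state: the difluoromethyl member, 2.50 Å, and the cyanomethyl member, 2.51 Å, about the same; the trifluoromethyl member, 2.55 Å; the nitro member, 2.79 Å.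

Does the barrier go along with the C1-C5 distance at the transition state? Among the four members, in every pair that differs in both, the lower barrier in electronic energy above the separated molecules at ωB97M-V/def2-TZVP//B3LYP-D3(BJ)/def2-SVP in the gas phase goes with the longer C1-C5 distance at the transition state.

Next come the two bonds inside each member. At the transition state of the difluoromethyl member, C6-C7 and C1-C5 are about equally far along, and C6-C7 and C1-C5 are about equally far along at the transition state of the cyanomethyl member. At the transition state of the trifluoromethyl member, C6-C7 and C1-C5 are about equally far along. At the transition state of the nitro member, C1-C5 is less advanced than C6-C7.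

Now the charges on the two alkene carbons, with C7 taken up to begin with. The calculation places a charge of -0.15 e on C7 at the transition state of the difluoromethyl member beside a charge of -0.17 e on C7 at the transition state of the cyanomethyl member. The remaining two members have a charge of -0.14 e on C7 at the transition state of the trifluoromethyl member and a charge of -0.11 e on C7 at the transition state of the nitro member. At the carbon that bears the varied group, in rising order of the charge on C5 at the transition state: the trifluoromethyl member, -0.11 e; the difluoromethyl member, -0.08 e; the cyanomethyl member, -0.03 e, and the nitro member, -0.02 e, about the same.

Does the barrier go along with the charge on C5?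

Among the four members, in two of the four pairs that differ in both, the lower barrier in electronic energy above the separated molecules at ωB97M-V/def2-TZVP//B3LYP-D3(BJ)/def2-SVP in the gas phase goes with the more negative charge on C5 at the transition state, in the other two with the less negative: the two do not go one way together; in one further pair the barrier differs though that charge does not.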